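The ketones `C[C:2]1=[C:6](C2CCCC2)[CH2:8][C:1](=[O:9])[CH2:7]1` and `C[C:2]1=[C:6](C(F)(F)F)[CH2:8][C:1](=[O:9])[CH2:7]1` each contain a five-membered ring with one carbonyl group and one double bond. The carbonyl carbon C1, double-bonded to O9, stands between two methylene carbons, C7 and C8. The ring double bond joins C2, which carries a methyl group, to C6, which carries the group that varies: a cyclopentyl group in one member, a trifluoromethyl group in the other. C6 is bonded to C8, and C8 is bonded to C1. The varied group stands on a carbon of the ring double bond, next to C8, one end of a bond that must break. In the reaction C8-C1 breaks and C7-C1 breaks, and C1 leaves with O9 as carbon monoxide. C8-C6 rises to a double bond, C2-C7 rises to a double bond, C1-O9 rises to a triple bond, and C6-C2 drops to a single bond. The products are carbon monoxide and a diene, `C=C(C)C(=C)C1CCCC1` from the cyclopentyl member and `C=C(C)C(=C)C(F)(F)F` from the trifluoromethyl member.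

The forecaster pictured electron density flowing from the breaking bonds toward the carbon monoxide unit as the diene built up. It reasoned that the trifluoromethyl group should lower the energy of the diene pi system by inductive withdrawal. That withdrawal should make the developing allylic character at C8 and C6 easier to reach. The cyclopentyl group was thought to push electron density into the alkene and raise the diene orbitals slightly. The forecaster expected the trifluoromethyl member to have the lower barrier. The forecaster reasoned that the size of the gap would depend on an inductive effect at a carbon that keeps its bonding partners.

Energies are given in electronic energy at ωB97M-V/def2-TZVP//B3LYP-D3(BJ)/def2-SVP in the gas phase, unless something else is named, and a barrier is counted from the reactant at its lowest located minimum. On the direction of the effect, the blind forecast that the trifluoromethyl member would have the lower barrier holds: the barrier in electronic energy above the reactant at its lowest located minimum at ωB97M-V/def2-TZVP//B3LYP-D3(BJ)/def2-SVP in the gas phase for the trifluoromethyl member, 56.9 kcal/mol, is lower than that for the cyclopentyl member, 58.7 kcal/mol. The blind forecast of 1.5 kcal/mol for the gap by which the trifluoromethyl member would lie below the other, both barriers taken in electronic energy above the reactant at its lowest located minimum at ωB97M-V/def2-TZVP//B3LYP-D3(BJ)/def2-SVP in the gas phase, came out 0.3 kcal/mol too small, which counts as a hit. From one member to the other, the barrier in electronic energy above the reactant at its lowest located minimum at ωB97M-V/def2-TZVP//B3LYP-D3(BJ)/def2-SVP in the gas phase of the trifluoromethyl member lies 1.8 kcal/mol below that of the cyclopentyl member.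

Each transition state can now be read bond by bond. The bond orders are of Wiberg's kind, in the IAO basis and the charges are IAO charges, at B3LYP-D3(BJ)/def2-SVP. C8-C1 is the breaking bond beside C6, and C7-C1 is the one beside C2. Taking these two bonds in turn, at the transition state of the cyclopentyl member, C7-C1 and C8-C1 are about equally far along. C7-C1 and C8-C1 are about equally far along at the transition state of the trifluoromethyl member. Setting the two saddle points side by side, the two members are about the same in the share of its change in bond order that C8-C1 has made, the share of its change in bond order that C7-C1 has made, the charge on C8, the charge on C7 and the charge on C1, all at the transition state. The transition state is central in both members.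

The step ends with the diene and carbon monoxide apart. The cyclopentyl member has a reaction energy for the cyclopentyl member of 27.4 kcal/mol in electronic energy between the separate, relaxed molecules of the two sides at ωB97M-V/def2-TZVP//B3LYP-D3(BJ)/def2-SVP in the gas phase. The trifluoromethyl member has a reaction energy for the trifluoromethyl member of 26.4 kcal/mol in electronic energy between the separate, relaxed molecules of the two sides at ωB97M-V/def2-TZVP//B3LYP-D3(BJ)/def2-SVP in the gas phase. For the level of the geometries, the barrier in electronic energy above the reactant at its lowest located minimum at B3LYP-D3(BJ)/def2-SVP in the gas phase for the cyclopentyl member, 56.4 kcal/mol, is higher than that for the trifluoromethyl member, 55.1 kcal/mol.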